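`N#Cc1cccc([C:4]([CH2:7][O:6][CH:3]=[CH2:9])=[CH2:8])c1`

The new bond C9-C8 forms and O6-C7 breaks when the ether `N#Cc1cccc([C:4]([CH2:7][O:6][CH:3]=[CH2:9])=[CH2:8])c1` rearranges to the aldehyde `N#Cc1cccc([C:4](=[CH2:7])[CH2:8][CH2:9][CH:3]=[O:6])c1`. In the same step, C3-O6 rises to a double bond, C7-C4 rises to a double bond, C9-C3 drops to a single bond and C4-C8 drops to a single bond.

The reactant has one ring, a benzene ring, and an open chain of six reacting atoms that runs C9, C3, O6, C7, C4, C8. O6 is the ether oxygen and joins two carbon fragments. On one side stands C3, which carries one hydrogen and is doubly bonded to the terminal methylene carbon C9; these two carbons make up a vinyl group on oxygen. On the other side stands the methylene carbon C7, which is bonded to C4. C4 is an alkene carbon with three carbon neighbours: C7, the terminal methylene carbon C8 through a double bond, and the benzene ring. This ring is the one substituent on the reacting chain, and it bears a cyano group meta to C4. C3, C7, C8 and C9 carry hydrogen alone besides their chain neighbours.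

The product is again an open chain on the same benzene ring. C3 is now the carbon of an aldehyde group, with O6 as its oxygen and one hydrogen. C9 and C8 are two adjacent methylene carbons linking C3 to C4. C4 keeps the benzene ring, whose cyano group stands meta to C4 as in the reactant, and C7 is now the terminal methylene carbon of the alkene. At the transition state the atoms C9, C3, O6, C7, C4 and C8 form a ring of six atoms, in a chair shape.

For this reaction's class there is a card, counted over 55 reactions that we computed ourselves; as drawn, each is a Claisen-type [3,3]-sigmatropic rearrangement of an allyl vinyl or allyl aryl ether, sulfide or amine, and each has a path that joins its two ends; all of them are computed here along the path that passes through a chair-shaped saddle point, and start from a 5-substituted allyl vinyl ether. A barrier counts from the minimum at the reactant end of the path; all energies are electronic, at ωB97M-V/def2-TZVP//B3LYP-D3(BJ)/def2-SVP in the gas phase. On the card the middle eight tenths of the barriers run from 26.8 kcal/mol to 32.8 kcal/mol, around a median of 30.3 kcal/mol. The card's test on itself: each member is left out in turn and given the median of the others; the mean absolute error is 1.9 kcal/mol, and 62% of the estimates lie within two kcal/mol. Left out in its turn, this reaction is given 30.4 kcal/mol. Calculated, the barrier is 29.1 kcal/mol. Against the card's middle eight tenths this barrier lies inside the span. The estimate came out 1.3 kcal/mol too high, a miss smaller than the card's mean error of 1.9 kcal/mol. At the saddle point, for C9-C8 eight of ten of the card's reactions have 2.24 Å to 2.38 Å, the card estimates 2.33 Å, and the calculation gives 2.32 Å; for O6-C7 eight of ten of the card's reactions have 1.82 Å to 1.93 Å, the card estimates 1.90 Å, and the calculation gives 1.89 Å. As judged by how far its bonds have changed, the saddle point is central.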